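What sits at the atoms that react? In `c1ccc([N-:5][N+:7]#[CH:4])cc1`, a phenyl group is bonded to N5, which carries the formal negative charge. N7, with the formal positive charge, links N5 to C4, and C4 bears one hydrogen. In `FC(F)(F)[C:1]#[N:9]`, a trifluoromethyl group is bonded to C1, and N9 is a terminal nitrogen with C1 as its only neighbour.

What does the drawing make of these two molecules? The whole step is drawn as `c1ccc([N-:5][N+:7]#[CH:4])cc1.FC(F)(F)[C:1]#[N:9]>>FC(F)(F)[c:1]1[n:5](-c2ccccc2)[n:7][cH:4][n:9]1`.

As drawn, from left to right, this step is a 1,3-dipolar cycloaddition of a nitrile imine to a nitrile.

What stands on the right-hand side? The product, `FC(F)(F)c1ncnn1-c1ccccc1`, is one neutral molecule, and it holds a five-membered ring of three nitrogens and two carbons.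

Which bonds are new? C4-N9 forms, and N5-C1 forms. Each end of the chain N5, N7, C4 is joined to one end of the nitrile in this way.

What does each reacting atom carry on the product side? N5 is bonded to the phenyl group, N7 and C1. C1 is bonded to the trifluoromethyl group, N5 and N9. C4 is bonded to N7, N9 and its hydrogen.

Which bonds are gone? No pair of atoms bonded on the left is parted on the right. On the left, C4-N7 and N9-C1 are drawn as triple bonds. On the right, each is a ring bond.

The energies are electronic, in the gas phase; reaction energies are differences between the separate, relaxed molecules of the two sides; the two levels differ in how the energy is computed, not in the structures: the geometries are those of B3LYP-D3(BJ)/def2-SVP. At B3LYP-D3(BJ)/def2-SVP this step's reaction energy is -86.7 kcal/mol; at B3LYP-D3(BJ)/def2-TZVP it is -78.4 kcal/mol; that is a shift of +8.3 kcal/mol. Among the 63 steps counted for this class, the median shift is +9.2 kcal/mol, with eight of ten between +8.1 kcal/mol and +10.5 kcal/mol; among those counted, this step lies inside that span. Given a further step of the class, add 9.2 kcal/mol to its reaction energy at B3LYP-D3(BJ)/def2-SVP to estimate the one at B3LYP-D3(BJ)/def2-TZVP, usually to within 1.3 kcal/mol, that span's farthest reach from its median; such a margin covers the move from one level to the other and says nothing of the error left at the second. Worked on this step, -86.7 kcal/mol plus 9.2 kcal/mol makes -77.5 kcal/mol; at B3LYP-D3(BJ)/def2-TZVP the calculation gives -78.4 kcal/mol; the difference, 0.9 kcal/mol, is inside the margin.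

How often such an estimate holds was counted on some computed cases of the class; for further cases it may hold less often.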